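Which bonds, between which named atoms, have to be made and broken in `CCC[CH:6]1C[O:2][CH2:3]1>>CCC[CH2:6]C[O+:2]=[CH-:3]`?

What is called its class here: steps of two public data sets, computed anew, whose bonds form, break and change in order between the same elements and in the same pattern as this one's.

C6-H3 forms, while C3-H3 and C6-C3 break. The remaining change is at C3-O2, which rises to a double bond; that bond is present on both sides of the arrow.

What is the reactant? It is an oxetane: a saturated four-membered ring of three carbons and one oxygen, with no formal charge on any atom. O2 is bonded to C3 on one side and to an unlabelled methylene carbon on the other. That methylene carbon is bonded to C6, and C6 is bonded to C3, which completes the ring.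

What sits at the reacting atoms? C3 is a ring methylene carbon: it bears H3 and one further hydrogen, and its other neighbours are O2 and C6. C6 is the ring carbon with the substituent: it bears one hydrogen and an open propyl chain. O2 carries nothing outside the ring.

What is new in the product? C6-C3 is a ring bond, so the product has no ring. C6 now bears two hydrogens, the former H3 among them, and stands inside an open chain of five carbons attached to O2. C3 now bears one hydrogen and has O2 as its sole other neighbour, drawn with a double bond between them, a negative formal charge on C3 and a positive formal charge on O2.

What does the saddle point contain? There, three of the four named atoms, C6, C3 and H3, form a ring, and C3-O2 lies outside it.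

On geometries from B3LYP-D3(BJ)/def2-SVP throughout: electronic energies in the gas phase, with barriers from the minimum at the reactant end of the path.

-0.5 kcal/mol: by so much this step's barrier moves from M06-2X/def2-TZVP, 85.9 kcal/mol, to ωB97M-V/def2-TZVP, 85.4 kcal/mol.

Eight of ten of the 223 steps of its class computed alike show a move between -2.2 kcal/mol and -0.2 kcal/mol, with a median of -0.8 kcal/mol: this step lies inside that span.

What to allow for on a next step of this class computed alike: 1.4 kcal/mol around the barrier at M06-2X/def2-TZVP with the class's median added, as in eight of ten or more of these steps.

For this step too the sum came within the allowance: 85.1 kcal/mol, 0.3 kcal/mol from its barrier at ωB97M-V/def2-TZVP; taken as it is, the barrier at M06-2X/def2-TZVP misses that at ωB97M-V/def2-TZVP by 0.5 kcal/mol; this step is one of the 223 steps counted.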